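I start with the drawing: `CN(Cc1nc2cccc(C[N@H+:11](CCN)[C@@:5](Oc3ccccc3)(OC(C)(C)C)[O-:6])c2[nH]1)[C@H]1CCCc2cccnc21.c1ccc[c:9](=[O:8])[nH:7]1>>c1(C[N:11](CCN)[C@@:5]([OH:6])(Oc2ccccc2)OC(C)(C)C)c2c(ccc1)nc([nH]2)CN(C)[C@H]1CCCc2cccnc21.c1[n:7][c:9]([OH:8])ccc1`. C5 carries four groups: N11, O6, a phenoxy group and a tert-butoxy group. O6 bears a negative formal charge. N11 bears a positive formal charge and carries H11. It also carries an aminoethyl chain and a benzylic methylene. In the pyridone, N7 carries H7 and C9 carries O8. N7 and C9 are bonded.

Now I list the changes. O6-H7 forms. H11-O8 forms. N11-H11 breaks. N7-H7 breaks. That makes two bonds formed and two broken. In the products, O6 is a hydroxyl oxygen on C5 and O8 is a hydroxyl oxygen on C9. N11 is neutral there. What happens here is a proton relay by way of 2-pyridone that turns a zwitterionic tetrahedral adduct into the neutral form.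

I commit to that reading and turn to the forecast. The forecaster reasoned that the charge-separated reactant should be very high in energy. It reasoned that neutralising the charges should be strongly downhill. It thought an early transition state should keep the barrier down. The forecaster reasoned that the pull of O6 on H7 should be the strongest in the relay. It expected H7 to be the more advanced proton at the saddle point, and it expected a clear stretch of N7-H7. The forecaster thought N11-H11 should stretch less, since the transfer of H11 to O8 should complete the neutralisation.

Now the structures themselves. I begin with the two breaking bonds, which show N11-H11 of length 1.04 Å at the reactant end of the path and N7-H7 measuring 1.04 Å in the path's first minimum. I move to the saddle point. The optimised structure has O6-H7 measuring 1.06 Å and H11-O8 at 1.30 Å and N11-H11 at 1.22 Å and N7-H7 at 1.52 Å in the transition structure. On the bond to H11, the forecast of 1.17 Å for N11-H11 is 0.05 Å shorter than the calculated value. The guess of 1.30 Å for N7-H7 is 0.22 Å shorter than the calculated value. The products carry O6-H7 measuring 1.00 Å at the product end of the path and H11-O8 measuring 1.00 Å at the path's end.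

Lengths are one measure. I want a second one. GFN2-xTB provided the Wiberg bond orders. The two forming bonds show an O6-H7 bond order of 0.66 at the saddle point and an H11-O8 bond order of 0.35. The two breaking bonds come in with an N11-H11 bond order of 0.53 and an N7-H7 bond order of 0.20. I check the carbon-oxygen bonds as well, and I read a C5-O6 bond order of 1.08 and an O8-C9 bond order of 1.29.

Now the energy. How high is this step? The measure is gas-phase electronic energy, from the minimum on the reactant side, where nothing else is named; in that minimum the molecules lie together as one complex. Both energies and geometries stem from the neural network potential OrbMol v2. The climb comes out as a barrier of 9.0 kcal/mol. The blind forecast of 3.0 kcal/mol for the barrier lies 6.0 kcal/mol under the calculated value. Where does the step finish? The calculation places it at a reaction energy of 3.9 kcal/mol between the two end minima, with the products together as one complex. At this level the step is uphill between those minima, so the guess that it would be strongly downhill does not hold. One starting conformer stands behind the barrier. The potential was built to copy ωB97M-V/def2-TZVPD. A fit to DFT on steps of this kind lowered the energy of the saddle point by three tenths of a kcal/mol.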